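`C(c1ccccc1F)O[CH2:6][C@@H](O)CN1CCCC1.c1cccc2c1C(=O)[N:2]([O:9])C2=O`

How high is the barrier of this step, and how long are C6-H6 and H6-O9 at its transition state: `C(c1ccccc1F)O[CH2:6][C@@H](O)CN1CCCC1.c1cccc2c1C(=O)[N:2]([O:9])C2=O>>c1(F)c(CO[CH:6][C@H](CN2CCCC2)O)cccc1.c1c2C([N:2](C(=O)c2ccc1)[OH:9])=O`?

The forecaster thought that the oxygen-centred phthalimide oxyl would remove H6 from C6 and leave a carbon radical on the substrate. The forecaster had the structures, the changing bonds, the method and what was asked, and no number.

Read left to right, the step is a hydrogen atom transfer to the phthalimide N-oxyl radical.

The forecaster reasoned that the lone pair of the ether oxygen would stabilise the developing radical at C6. It thought that the neighbouring carbinol carbon would add little. The forecaster judged the oxyl to be strongly electrophilic because of its two carbonyl groups, and it reasoned that the ether oxygen would supply the electron-rich donor that such a radical wants. Some charge transfer from substrate to radical should appear at the saddle point.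

The forecaster argued that the new oxygen-hydrogen bond in the hydroxy imide would be weaker than the carbon-hydrogen bond at C6. It concluded that the step should be modestly endothermic and that the transition state should be slightly late. The forecaster assumed that the contact between the two partners would be partly lost at the transition state, and it expected this loss to raise the barrier. The forecaster reasoned that an electronic energy should sit above typical enthalpic values because it carries no zero-point relief. From these arguments the forecaster guessed one number for the barrier.

A late transition state should show a stretched C6-H6 and a short H6-O9. The forecaster reasoned that H6-O9 should be the shorter of the two, partly because that bond would be intrinsically shorter and partly because the step should be endothermic.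

Now for what the calculation says. The scale is gas-phase electronic energy, from the complex of both partners. OrbMol v2 (a neural network potential) supplied both energies and geometries. The potential aims to copy ωB97M-V/def2-TZVPD. Electronic energies were corrected by a small network trained on similar steps at the potential's target DFT level.

For the step as drawn, the computation returns a 22.1 kcal/mol barrier. The blind guess of 15.0 kcal/mol for the barrier proved 7.1 kcal/mol too low. The reaction as a whole comes with a reaction energy of 13.0 kcal/mol, between the path's two minima, where the products stay together as one complex. A single arrangement and conformer of the partners was followed, and a lower one is not ruled out.

Turn now to the atoms themselves. Inside the oxyl, the optimised structures show N2-O9 of length 1.25 Å at the path's reactant end, an N2-O9 distance of 1.33 Å at the saddle and an N2-O9 distance of 1.36 Å at the end of the path.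

On the carbon side of the transferring hydrogen, the computed structures hold a C6-H6 distance of 1.10 Å at the start of the path and a C6-H6 distance of 1.31 Å at the saddle. The guess of 1.30 Å for C6-H6 was 0.01 Å too short.

On the oxygen side, the hydroxy imide has H6-O9 at 0.99 Å at the product end of the path, and the saddle point has H6-O9 of length 1.24 Å at the saddle point. The guess of 1.20 Å for H6-O9 was 0.04 Å too short. Electronic energies include no zero-point energy, while a hydrogen moves in this step.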